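`CC[C:4]#[C:3]CC.Cl[B:9](Cl)[Cl:5]`

In this step between an alkyne and boron trichloride, which bonds are new, which are gone, and what margin belongs on a further step of the class? C4 and C3, the two carbons of the triple bond in `CC[C:4]#[C:3]CC`, each carry an ethyl group. The alkyne is symmetrical as drawn: the two carbons differ by their labels alone. B9 in `Cl[B:9](Cl)[Cl:5]` carries three chlorine atoms, and Cl5 is one of them. The reaction as drawn is `CC[C:4]#[C:3]CC.Cl[B:9](Cl)[Cl:5]>>CC/[C:4](=[C:3](\CC)[Cl:5])[B:9](Cl)Cl`. As drawn, from left to right, this step is a haloboration of an alkyne, boron and the halogen adding to one side over four centres. The product, `CC/[C:4](=[C:3](\CC)[Cl:5])[B:9](Cl)Cl`, is one molecule, a chlorinated alkene with a dichloroboryl group. Two bonds are new on the product side, C4-B9 and C3-Cl5. B9-Cl5 is gone: Cl5 passes from boron to carbon. The triple bond between C4 and C3 of the alkyne stands as a double bond in the product. C4 there carries its ethyl group and B9, and C3 carries its ethyl group and Cl5. B9 has two chlorine atoms beside C4. The two ethyl groups stand cis across the double bond as drawn, and so do B9 and Cl5. Only the level of the energy changes: the geometries are those of B3LYP-D3(BJ)/def2-SVP; each reaction energy is taken between the separate, relaxed molecules of the two sides; the comparison is of electronic energies in the gas phase. This step's reaction energy reads -12.4 kcal/mol at M06-2X/def2-TZVP and -14.3 kcal/mol at ωB97M-V/def2-TZVP: the reaction energy shifts by -1.9 kcal/mol. Within the class, over 62 counted steps, the shift has its median at -1.2 kcal/mol; -1.7 kcal/mol to -0.5 kcal/mol holds eight of ten; among those counted, this step lies under that span. For a further step in this class, the class's rule gives its reaction energy at ωB97M-V/def2-TZVP as the one at M06-2X/def2-TZVP less 1.2 kcal/mol, with a margin of 0.7 kcal/mol, as far as that span reaches from the median; it is the shift's spread that the margin measures: how near either level comes to the true value is another matter. This step by the rule: -12.4 kcal/mol less 1.2 kcal/mol comes to -13.6 kcal/mol, against -14.3 kcal/mol at ωB97M-V/def2-TZVP; 0.7 kcal/mol apart, inside the margin; a step beyond the span's end nearer the median can still lie inside the margin, which is the span's longer side.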